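In the reaction as drawn, `C[CH:7]=[C:5]=O.BrC=[C:3]=[O:9]>>C[C@H:7]1[C:5](=O)[O:9]/[C:3]1=C\Br`, a methyl group and one hydrogen sit on C7, the terminal carbon of one molecule, and next to C7 stands its central carbon, C5, which carries an unlabelled oxygen. In the partner, C3 is the central carbon and O9 its oxygen, and the terminal carbon next to C3 carries a bromine and one hydrogen. As drawn, from left to right, this step is a [2+2] cycloaddition of two ketenes to a 4-alkylidene beta-lactone (the diketene type).

The methyl-bearing molecule, `C[CH:7]=[C:5]=O`, is methylketene, and its partner, `[O:9]=[C:3]=CBr`, is bromoketene. Each is a chain of carbon, carbon and oxygen joined by two adjacent double bonds. The two molecules enter the step through different double bonds: methylketene through its carbon-carbon double bond, bromoketene through its carbon-oxygen double bond. Two bonds form, and each joins an atom of one molecule to an atom of the other. The new bond C7-C3 links the terminal carbon of methylketene to the central carbon of bromoketene. The new bond C5-O9 links the central carbon of methylketene to the oxygen of bromoketene. C7-C5 drops to a single bond, and C3-O9 drops to a single bond. The carbon-oxygen double bond at C5 and the carbon-carbon double bond at C3 appear on both sides of the equation, and the methyl group and the bromine stay on their carbons. No atom is lost.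

The product, `C[C@H:7]1[C:5](=O)[O:9]/[C:3]1=C\Br`, has a new four-membered ring of C7, C5, O9 and C3. C7 now bears the methyl group and one hydrogen, C5 a carbonyl oxygen, O9 two ring carbons, and C3 an exocyclic double bond to the bromine-bearing carbon.

B3LYP-D3(BJ)/def2-SVP for energies, geometries and harmonic frequencies alike, ideal gases at 298.15 K and 1 atm each; in this class two molecules meet at the saddle point, and barriers count from the separated molecules. The Gibbs free energy of activation is the electronic barrier plus the changes in zero-point energy and thermal enthalpy, plus the entropy term, which is minus the temperature times the change in entropy. A correction of +14.4 kcal/mol leads from 11.9 kcal/mol in electronic energy to 26.3 kcal/mol in free energy. Two molecules become one unit at the saddle point, so free motion turns into vibration: the entropy term alone comes to +13.4 kcal/mol. 272 reactions of the class are counted: their median correction is +14.0 kcal/mol, and four of five run from +13.1 kcal/mol to +14.9 kcal/mol; here it lies inside that range. Among these reactions a correction of +14.0 kcal/mol brought the electronic barrier to the one in free energy, within a margin of 0.9 kcal/mol, in at least four cases in five. This reaction's own sum, 25.9 kcal/mol, misses the computed 26.3 kcal/mol by 0.4 kcal/mol: inside the margin.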